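In this case the groups at the reacting atoms can be read off the drawing directly, and the reaction as drawn is `C[C:6]#[N+:8][N-:5][C:2](c1ccccc1F)=[O:3]>>C[c:6]1[n:8][n:5][c:2](-c2ccccc2F)[o:3]1`. At one end of the reacting chain, C6 carries a methyl group and is otherwise bound to N8 alone. At the other end, C2 carries a phenyl ring with a fluorine atom on the ring carbon next to the point of attachment, and it is also bound to O3 and N5. Between these two carbons stand N8, with a formal positive charge, and N5, with a formal negative charge. N5 bears the acyl group, whose carbonyl is made up of C2 and O3. The product, `Cc1nnc(-c2ccccc2F)o1`, carries no formal charges. The step drawn here, read from left to right, is a ring closure of an N-acyl nitrile imine to a 1,3,4-oxadiazole.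

The change in connectivity can be stated in one line. C6-O3 is the one new bond of the step, and no bond breaks outright. Closing it joins the carbon that bears the methyl group to the carbonyl oxygen, so a ring of five atoms appears: C6, N8, N5, C2 and O3. The remaining changes are changes of bond order within that ring. C2-O3 drops to a single bond. N5-C2 rises to a double bond. C6-N8, a triple bond in the reactant, drops to a double bond in the ring as written with alternating bonds. The two nitrogen atoms stay joined to each other, and their formal charges are gone in the product.

The substituents appear in none of these changes. Each stays on its carbon, so in the product the methyl group stands on C6 and the fluorophenyl ring on C2, one on either side of O3. Reactant and product are isomers: the step involves one molecule, with no partner and nothing lost.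

The two structures establish the end points and the list of bonds that change. They leave open how far C6-O3 has come at the saddle point, and where this step stands among its like. To address those questions, a path was followed from the saddle point down to both ends, the nitrile imine at one end and the oxadiazole at the other.

How far a bond has come means the share that it has made of its change in Wiberg bond order between the path's two ends; energies are electronic, at B3LYP-D3(BJ)/def2-SVP, in the gas phase, counted from the minimum at the reactant end of the path. 6.3 kcal/mol up to the saddle point, -33.7 kcal/mol from end to end of the path. At the saddle point C6-O3 measures 2.32 Å (bond order 0.21). The 97 steps of its class, computed alike, have a median of 16% for how far the forming bond has come at the saddle point, and eight of ten lie between 15% and 17%; here it is 15%: this step lies at the lower edge of that span, within a point of its end. Up to a reaction energy of -31.8 kcal/mol, their median, these steps make up the more downhill half, with saddle points at a median of 16%; the other half at 16%: within a point of each other: in this class the two halves do not part; this step is of the more downhill half. Its class beside two others computed alike, in the order of their median reaction energies; each gives that median and the median of how far the bonds have come at the saddle points: a loss of carbon dioxide from a dioxazolone to an isocyanate (the Lossen type), 239 steps: -46.1 kcal/mol, 45%; this step's class, 97 steps: -31.8 kcal/mol, 16%; a cheletropic loss of sulfur dioxide from a 3-sulfolene to a diene, 495 steps: +1.0 kcal/mol, 54%. On a next step of this step's class allow for one point to either side of the class's median: eight of ten or more of its steps lie within that. On the same geometries the more reliable ωB97M-V/def2-TZVP gives this step a reaction energy of -42.0 kcal/mol. At ωB97M-V/def2-TZVP the median reaction energy for this step's class would be about -41 kcal/mol in place of -31.8 kcal/mol. At ωB97M-V/def2-TZVP the median reaction energy for the cheletropic loss of sulfur dioxide from a 3-sulfolene to a diene would be about +14 kcal/mol in place of +1.0 kcal/mol.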